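In `FC(F)(F)[C:6]([O:9][CH2:5][C:3](C1CCCC1)=[CH2:4])=[NH:2]>>FC(F)(F)[C:6](=[O:9])[NH:2][CH2:4][C:3](C1CCCC1)=[CH2:5]`, N2-C4 forms and O9-C5 breaks. As drawn, from left to right, this step is a [3,3]-sigmatropic rearrangement of an allylic imidate to an amide (the Overman type).

On the left stands the imidate `[CH2:4]=[C:3]([CH2:5][O:9][C:6](=[NH:2])C(F)(F)F)C1CCCC1`. C6 carries a trifluoromethyl group, a double bond to N2 and a single bond to O9. N2 bears one hydrogen. O9 is joined to the methylene carbon C5, and C5 is joined to C3. C3 carries a cyclopentyl group and a double bond to C4, a methylene end with two hydrogens. Read from one end to the other, N2, C6, O9, C5, C3 and C4 make an open chain of six atoms with a double bond at each end.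

On the right stands the amide `[CH2:5]=[C:3]([CH2:4][NH:2][C:6](=[O:9])C(F)(F)F)C1CCCC1`. C6 is now the carbonyl carbon, with O9 as its oxygen. The nitrogen N2 bears one hydrogen and the methylene carbon C4. C5 is now the methylene end, held by a double bond to C3.

N2-C4 is the new bond, and it joins the two ends of the chain. O9-C5 breaks, at the middle of the chain. C6-O9 rises to a double bond, and N2-C6 drops to a single bond. C5-C3 rises to a double bond, and C3-C4 drops to a single bond.

The energies are electronic, in the gas phase; by reaction energy is meant the difference between the reactant and the product, each at its lowest located minimum; one set of geometries, optimised at B3LYP-D3(BJ)/def2-SVP, serves both levels. From B3LYP-D3(BJ)/def2-SVP to ωB97M-V/def2-TZVP this step's reaction energy goes from -20.0 kcal/mol to -16.8 kcal/mol: the reaction energy shifts by +3.2 kcal/mol. Among the 279 steps counted for this class, the shift has its median at +2.6 kcal/mol; +0.6 kcal/mol to +4.7 kcal/mol holds eight of ten; among those counted, this step lies inside that span. For a further step in this class, add 2.6 kcal/mol to the value at B3LYP-D3(BJ)/def2-SVP, and the result estimates that step's reaction energy at ωB97M-V/def2-TZVP, with a margin of 2.1 kcal/mol (how far that span reaches from its median); it is the shift's spread that the margin measures: how near either level comes to the true value is another matter. For this step the rule yields -20.0 kcal/mol plus 2.6 kcal/mol, that is -17.4 kcal/mol, against -16.8 kcal/mol at ωB97M-V/def2-TZVP, 0.6 kcal/mol away, inside the margin.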